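The forecaster saw the drawn reactant `C/[N:5]=[C:9](/N)[C:8](C)=[C:3](N)N`, the drawn product `C[N:5]1[C:3](N)(N)[C:8](C)=[C:9]1N`, the list of bonds that change, the level and the medium; it saw no number of the calculation. The drawings themselves say this much. In the reactant N5 is doubly bonded to C9, C9 is singly bonded to C8, and C8 is doubly bonded to C3. N5 carries a methyl group, C9 an amino group, C8 a methyl group and C3 two amino groups. In the product C3-N5 forms, so a ring of four atoms closes. C3-C8 drops to a single bond, C9-C8 rises to a double bond, and C9-N5 drops to a single bond.

The forecaster reasoned that closing an open chain of four atoms to a small ring should cost energy, since the conjugation of the chain would be given up and C3 would have to turn from planar to tetrahedral. It thought that the two amino groups on C3 would push electron density toward that carbon (probably a mistaken premise, since such groups enrich the far carbon, C8, rather than their own), and that this push could help the closure. Keeping to that premise, the forecaster argued that the methyl group on N5 and the amino group on C9 would enrich the nitrogen as well, so that the help should be partly cancelled. The barrier was therefore expected to be the ordinary one of a four-ring closure. The forecaster judged that a product lying above the reactant should bring a saddle point shaped like the product, with C3 and N5 close to each other and C3 pyramidalised.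

Now the calculation, geometry and bonding before energies. At the saddle point the four reacting atoms form the ring, and the calculation gives a C3-N5 distance of 2.10 Å at the transition state. A word on terms: by bond order is meant the Wiberg bond order in the IAO basis, by charge the IAO charge, at B3LYP-D3(BJ)/def2-SVP on the data set's geometries. For the new bond the calculation gives C3-N5 with a bond order of 0.37 at the transition state, and C3-N5 has made 39% of its change in bond order. Around the ring it gives C3-C8 with a bond order of 1.05, C9-C8 with a bond order of 1.46 and C9-N5 with a bond order of 1.28. The two atoms that bond carry 0.34 e on C3 and -0.45 e on N5.

For the energies a convention is needed: what follows is electronic energy at B3LYP-D3/TZVP in the gas phase wherever nothing else is named, with each barrier counted from the reactant as the data set optimised it on its own. The RGD1 data set gives the energies, at B3LYP-D3/TZVP; ours, on the set's geometries, are the bond orders and charges, at B3LYP-D3(BJ)/def2-SVP; the set assigned the saddle point to this reaction with a trained classifier, and it reports no path followed from it at a DFT level. The calculation gives a barrier in electronic energy at B3LYP-D3/TZVP in the gas phase (above the reactant as the data set optimised it on its own) that comes to 39.2 kcal/mol. For the two sides it gives a reaction energy in electronic energy at B3LYP-D3/TZVP in the gas phase (between the molecules of the two sides, each as the data set optimised it on its own) that comes to 30.6 kcal/mol. For the ring opening it gives a reverse barrier of 8.6 kcal/mol in electronic energy at B3LYP-D3/TZVP in the gas phase (above the product as the data set optimised it on its own).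

The verdicts come item by item. On the height of the barrier: the blind forecast of 38.0 kcal/mol for the barrier in electronic energy at B3LYP-D3/TZVP in the gas phase (above the reactant as the data set optimised it on its own) was 1.2 kcal/mol too low, which counts as a hit. On the new bond: the blind forecast of 1.95 Å for C3-N5 at the transition state was 0.15 Å too short, which counts as a hit. On the position of the saddle point: the blind forecast that the transition state would be late does not hold: the transition state is early.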